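Start with what sits on the reacting atoms. In `Br[C:5]#[N+:6][O-:8]`, C5 carries a bromine, and N6 carries the oxygen O8, which holds the negative charge. In `CCO[C:7](C)=[CH2:3]`, C7 carries an ethoxy group and a methyl group, and its double-bond partner C3 is a bare methylene end. The reaction as drawn is `Br[C:5]#[N+:6][O-:8].CCO[C:7](C)=[CH2:3]>>CCO[C@@:7]1(C)[C:5](Br)=[N:6][O:8][CH2:3]1`.

The step drawn here, read from left to right, is a 1,3-dipolar cycloaddition of a nitrile oxide to an alkene.

Two bonds form: C5-C7 and O8-C3. The double bond C7-C3 drops to a single bond, and the triple bond C5-N6 drops to a double bond. The product holds a ring of five atoms, with the bromine still on C5 and the ethoxy and methyl groups still on C7.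

The forecaster reasoned that the ethoxy group would make C3 the nucleophilic end of the alkene. The forecaster judged that this made the pairing of C5 with C7 the mismatched one. It thought a quaternary carbon at C7 should add to the cost. The forecaster thought the bromine should help a little. The forecaster concluded that the reaction should be slowed and not forbidden. The forecaster reasoned that trading a carbon-carbon pi bond for two strong sigma bonds should make the step strongly downhill. The lost enol ether conjugation was expected to take a little of that back.

Now for numbers. From here on, the level is ωB97M-V/def2-TZVP//B3LYP-D3(BJ)/def2-SVP in the gas phase, the energies are given in electronic energy and a barrier is counted from the separated molecules, unless something else is named. The calculation places the saddle point at a 17.0 kcal/mol barrier at ωB97M-V/def2-TZVP//B3LYP-D3(BJ)/def2-SVP in the gas phase, in electronic energy, above the separated molecules. The blind forecast of 17.0 kcal/mol for the barrier in electronic energy above the separated molecules at ωB97M-V/def2-TZVP//B3LYP-D3(BJ)/def2-SVP in the gas phase came out exactly right, which counts as a hit.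

That figure is only the starting point, and the same saddle point can be quoted in other currencies. Zero-point energy comes in next, giving a 17.9 kcal/mol barrier at ωB97M-V/def2-TZVP//B3LYP-D3(BJ)/def2-SVP in the gas phase, in electronic energy with zero-point energy, above the separated molecules. Enthalpy gives a 16.9 kcal/mol barrier at ωB97M-V/def2-TZVP//B3LYP-D3(BJ)/def2-SVP in the gas phase, in enthalpy, above the separated molecules. The move to free energy brings a 30.7 kcal/mol barrier at ωB97M-V/def2-TZVP//B3LYP-D3(BJ)/def2-SVP in the gas phase, in free energy (harmonic, 1 atm), above the separated molecules.

The soft vibrations need a word here. The treatment after Grimme gives each vibration an entropy between that of a harmonic oscillator and that of a free rotor, closer to the rotor the softer the vibration, while zero-point energy and enthalpy stay harmonic. With that treatment the figure reads as a 30.6 kcal/mol barrier at ωB97M-V/def2-TZVP//B3LYP-D3(BJ)/def2-SVP in the gas phase, in free energy (low modes after Grimme, 1 atm), above the separated molecules.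

The standard state is the last choice to look at. It leads to a 28.8 kcal/mol barrier at ωB97M-V/def2-TZVP//B3LYP-D3(BJ)/def2-SVP in the gas phase, in free energy (harmonic, 1 M), above the separated molecules. The same choice with the soft vibrations treated as above leads to a 28.7 kcal/mol barrier at ωB97M-V/def2-TZVP//B3LYP-D3(BJ)/def2-SVP in the gas phase, in free energy (low modes after Grimme, 1 M), above the separated molecules.

Now the method changes: with the saddle point and the minima on both sides kept as optimised at B3LYP-D3(BJ)/def2-SVP, the barrier in electronic energy above the separated molecules in the gas phase comes to 10.6 kcal/mol at B3LYP-D3(BJ)/def2-SVP, 13.2 kcal/mol at B3LYP-D3(BJ)/def2-TZVP, 20.1 kcal/mol at M06-2X/def2-TZVP, 14.3 kcal/mol at PBE0-D3(BJ)/def2-TZVP and 17.0 kcal/mol at ωB97M-V/def2-TZVP. Take the geometry's own level as the reference point. Set against B3LYP-D3(BJ)/def2-SVP, B3LYP-D3(BJ)/def2-TZVP//B3LYP-D3(BJ)/def2-SVP raises the barrier, counted from the separated molecules, by 2.6 kcal/mol; both barriers are in electronic energy in the gas phase. Likewise, set against B3LYP-D3(BJ)/def2-SVP, PBE0-D3(BJ)/def2-TZVP//B3LYP-D3(BJ)/def2-SVP raises the barrier, counted from the separated molecules, by 3.7 kcal/mol; both barriers are in electronic energy in the gas phase. In the same way, set against B3LYP-D3(BJ)/def2-SVP, M06-2X/def2-TZVP//B3LYP-D3(BJ)/def2-SVP raises the barrier, counted from the separated molecules, by 9.5 kcal/mol; both barriers are in electronic energy in the gas phase.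

Where does the step lead? The path ends with a -40.0 kcal/mol reaction energy at B3LYP-D3(BJ)/def2-SVP in the gas phase, in electronic energy, between the minima at the two ends of the path. The calculation finds a -49.4 kcal/mol reaction energy at ωB97M-V/def2-TZVP//B3LYP-D3(BJ)/def2-SVP in the gas phase, in electronic energy, between the minima at the two ends of the path. Beside it stands a -51.9 kcal/mol reaction energy at ωB97M-V/def2-TZVP//B3LYP-D3(BJ)/def2-SVP in the gas phase, in electronic energy, between the separate, relaxed molecules of the two sides. The blind forecast of -43.0 kcal/mol for the reaction energy in electronic energy between the separate, relaxed molecules of the two sides at ωB97M-V/def2-TZVP//B3LYP-D3(BJ)/def2-SVP in the gas phase came out 8.9 kcal/mol too high.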